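You have one starting molecule and two ways out of it, so let us draw both. Here is the molecule, with its reacting atoms labelled: `C[CH2:9][C@H:7](C#N)[O:5][C:2](C)=[O:6]`. Read it with me. C7 carries the cyano group and O5, C9 is its neighbour and carries H9, and O5 leads to C2, which is double-bonded to O6.

Now the two paths. The E-alkene path is `C[CH2:9][C@H:7](C#N)[O:5][C:2](C)=[O:6]>>C/[CH:9]=[CH:7]/C#N.C[C:2](=[O:5])[OH:6]`, and the Z-alkene path is `C[CH2:9][C@H:7](C#N)[O:5][C:2](C)=[O:6]>>C/[CH:9]=[CH:7]\C#N.C[C:2](=[O:5])[OH:6]`. What differs between them? Look at the alkene. In the E-alkene, the methyl group on C9 and the cyano group on C7 stand on opposite sides of the double bond; in the Z-alkene, they stand on the same side. The bonds named in the two drawings are the same.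

What happens to those bonds? Follow the hydrogen: H9-C9 breaks and H9-O6 forms. Follow the ester group: C7-O5 breaks, O5-C2 rises to a double bond and C2-O6 drops to a single bond. C9-C7 rises to a double bond, and the second product is acetic acid. On each path, H9, C9, C7, O5, C2 and O6 form a ring of six atoms at the transition state.

That leaves three open questions for you. Where on the path does each transition state stand? Do the two transition states differ in the bonds and atoms that take part? How high is each barrier?

One convention comes in here: the charges are IAO charges and the bond orders are of Wiberg's kind, in the IAO basis, at B3LYP-D3(BJ)/def2-SVP. Take the position along the path now: the transition state is central in both paths. Next, set the two saddle points side by side, bond by bond and atom by atom, and the two paths are about the same in the H9-O6 distance, the H9-C9 distance, the C7-O5 distance, the charge on H9, the charge on C9, the charge on C7, the charge on O5 and the charge on O6, all at the transition state.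

Now we turn to energies. Energies are given in electronic energy at ωB97M-V/def2-TZVP//B3LYP-D3(BJ)/def2-SVP in the gas phase and a barrier is counted from the reactant at its lowest located minimum, unless something else is named. How high are the two barriers? The barrier in electronic energy above the reactant at its lowest located minimum at ωB97M-V/def2-TZVP//B3LYP-D3(BJ)/def2-SVP in the gas phase on the Z-alkene path, 53.9 kcal/mol, and that on the E-alkene path, 54.1 kcal/mol, are about the same. What is the gap between them? The barrier in electronic energy above the reactant at its lowest located minimum at ωB97M-V/def2-TZVP//B3LYP-D3(BJ)/def2-SVP in the gas phase of the E-alkene path and that of the Z-alkene path lie 0.2 kcal/mol apart, which counts as about the same. Can we name a path, then? The Z-alkene path and the E-alkene path lie too close to name a winner.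

Look next at the two product sides, each with its alkene and acetic acid. Here the calculation has this comparison: the reaction energy in electronic energy between the separate, relaxed molecules of the two sides at ωB97M-V/def2-TZVP//B3LYP-D3(BJ)/def2-SVP in the gas phase on the Z-alkene path, 11.0 kcal/mol, and that on the E-alkene path, 11.5 kcal/mol, are about the same. A second pair of barriers stands beside the first, for you to read against it: The barrier in electronic energy above the reactant at its lowest located minimum at B3LYP-D3(BJ)/def2-SVP in the gas phase on the Z-alkene path, 47.5 kcal/mol, and that on the E-alkene path, 47.8 kcal/mol, are about the same.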